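What changes in this ring closure when the methoxy group on the alkene is swapped for a methoxycarbonyl group?

Let us begin with the drawing, `CC[N-:7]/[N+:1](C)=[N:2]/C.CO[CH:9]=[CH2:3]>>CC[N:7]1[N:1](C)[N:2](C)[CH2:3][C@H:9]1OC`. The dipole `CC[N-:7]/[N+:1](C)=[N:2]/C` has an ethyl group on N7, which bears the formal negative charge, a methyl group on the middle atom N1, which bears the formal positive charge, and a methyl group on N2. The alkene `CO[CH:9]=[CH2:3]` has two hydrogens on C3 and the methoxy group on C9. Two bonds form, N2-C3 and N7-C9, and a ring of five atoms closes. In the drawn product, N2-N1 and C3-C9 each drop to a single bond. Your other member takes `COC(=O)[CH:9]=[CH2:3]` as its alkene: the methoxycarbonyl group stands on C9, and the dipole stays as drawn. The change sits directly on an atom that gains a bond, and C3 is the neighbouring atom.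

Three things are open. How high is the barrier in each member? Which of the new bonds answers to the change at C9? Where does each transition state stand along the path?

A word on the energies: unless the sentence names something else, read every energy as electronic energy at ωB97M-V/def2-TZVP on geometries from B3LYP-D3(BJ)/def2-SVP in the gas phase and every barrier as measured from the separated molecules. In the calculation, from the methoxycarbonyl member to the methoxy member the barrier in electronic energy above the separated molecules at ωB97M-V/def2-TZVP//B3LYP-D3(BJ)/def2-SVP in the gas phase goes up by 10.5 kcal/mol, from 13.1 kcal/mol to 23.6 kcal/mol.

Now the two transition states, both exo, one bond at a time. The group stands on C9. The bond to open with is N7-C9. In the optimised structures, N7-C9 at the transition state of the methoxy member, 2.27 Å, is shorter than that bond at the transition state of the methoxycarbonyl member, 2.43 Å. How far has that bond come in its change? For this question, bond orders are Wiberg bond orders in the IAO basis, at B3LYP-D3(BJ)/def2-SVP. The share of its change in bond order that N7-C9 has made at the transition state of the methoxycarbonyl member, 28%, is smaller than that at the transition state of the methoxy member, 38%.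

Next comes the bond at the other end of the alkene, N2-C3. N2-C3 at the transition state of the methoxycarbonyl member, 1.91 Å, is shorter than that bond at the transition state of the methoxy member, 2.01 Å. In terms of bond order, the share of its change in bond order that N2-C3 has made at the transition state of the methoxy member, 46%, is smaller than that at the transition state of the methoxycarbonyl member, 52%.

Now read each transition state on its own. N2-C3 at the transition state of the methoxycarbonyl member, 1.91 Å, is shorter than N7-C9, 2.43 Å, and at the transition state of the methoxycarbonyl member, N7-C9 is less advanced than N2-C3. Turning to the other member, N7-C9 at the transition state of the methoxy member, 2.27 Å, is longer than N2-C3, 2.01 Å.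

Where does each one stand on its path? The transition state of the methoxycarbonyl member is early, and the transition state of the methoxy member is central.

And where does the step end? For the two products, the reaction energy in electronic energy between the separate, relaxed molecules of the two sides at ωB97M-V/def2-TZVP//B3LYP-D3(BJ)/def2-SVP in the gas phase for the methoxy member, -36.6 kcal/mol, is lower than that for the methoxycarbonyl member, -32.1 kcal/mol.

Does the N2-C3 distance at the transition state go along with the barrier here?

In this pair the lower barrier in electronic energy above the separated molecules at ωB97M-V/def2-TZVP//B3LYP-D3(BJ)/def2-SVP in the gas phase goes with the shorter N2-C3 distance at the transition state.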